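Notes to self on this cycloaddition, frontier orbitals before anything else. To fix the names, partner A is `COC(=O)[C:5](C#N)=[N+:6]=[N-:7]`, which bears C5, N6 and N7, and partner B is `[CH2:9]=[CH:8]C`, which bears C8 and C9. The orbital energies: the calculation has the HOMO of partner A at -7.4 eV at B3LYP-D3(BJ)/def2-SVP and the LUMO of partner A at -2.9 eV at B3LYP-D3(BJ)/def2-SVP. On the other side stand the HOMO of partner B at -7.0 eV at B3LYP-D3(BJ)/def2-SVP and the LUMO of partner B at 0.4 eV at B3LYP-D3(BJ)/def2-SVP. Which pairing counts? Here the gap from the HOMO of partner A to the LUMO of partner B at B3LYP-D3(BJ)/def2-SVP, 7.9 eV, is larger than the gap from the HOMO of partner B to the LUMO of partner A at B3LYP-D3(BJ)/def2-SVP, 4.1 eV.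

Now the structures as drawn. Partner A carries a diazo unit, C5 joined to N6 and N6 to the terminal N7. C5 also bears a methyl ester group and a cyano group. Partner B is an alkene with a methyl group on C8 and a methylene end at C9. The product is a ring of five atoms: C5, N6, N7, C8 and C9. So two new bonds are needed. C5-C9 forms, linking the substituted diazo carbon to the methylene end. N7-C8 forms, linking the terminal nitrogen to the carbon with the methyl group. Inside the alkene, C9-C8 drops to a single bond. In the diazo unit, C5-N6 drops to a single bond.

Questions to carry forward. How long are the two new bonds at the saddle point? Has one of them come further than the other? Where between the two ends does the saddle point lie? Which partner gives up electrons? What does bending each partner cost?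

Geometry. The reacting atoms close a ring of five atoms at the transition state, with the ester carbonyl group s-cis to C5-N6, and the optimised structure has 2.25 Å for C5-C9 and 2.11 Å for N7-C8 at the transition state. A convention is needed here: by bond order is meant the Wiberg bond order in the IAO basis, by charge the IAO charge. On the two new bonds, the bond order of C5-C9 at the transition state, 0.34, and that of N7-C8, 0.38, are about the same. In terms of progress, at the transition state, N7-C8 and C5-C9 are about equally far along. For the path as a whole, along the path the bonds change in one stage, and this is an early transition state.

Electron flow. By the fragment charges, partner B has given up 0.08 e of charge at the transition state.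

Energies next, with the convention stated once: the level is B3LYP-D3(BJ)/def2-SVP in the gas phase and the energies are given in free energy (harmonic, 1 M), unless something else is named; a barrier is counted from the complex of the two partners. On the cost of bending, the electronic distortion energy of partner B at B3LYP-D3(BJ)/def2-SVP in the gas phase, 8.1 kcal/mol, is smaller than that of partner A, 26.5 kcal/mol.

How high is the climb, and how does it depend on the functional? Computed, the barrier in free energy (harmonic, 1 M) above the complex of the two partners in the gas phase, always with the saddle point and the minima on both sides as optimised at B3LYP-D3(BJ)/def2-SVP, comes to 24.8 kcal/mol at B3LYP-D3(BJ)/def2-SVP, 26.0 kcal/mol at B3LYP-D3(BJ)/def2-TZVP, 24.4 kcal/mol at PBE0-D3(BJ)/def2-TZVP and 30.0 kcal/mol at ωB97X-D/def2-TZVP. Where does the step end? The path closes with a reaction energy of -13.6 kcal/mol in free energy (harmonic, 1 M) between the minima at the two ends of the path at B3LYP-D3(BJ)/def2-SVP in the gas phase. For steps of this kind the more reliable ωB97M-V/def2-TZVP puts the reaction energy about 8 kcal/mol lower than B3LYP-D3(BJ)/def2-SVP does, which would make it about -22 kcal/mol in free energy for this step.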